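`F[C:8]1=[CH:9][CH:3]=[CH:2][C@H:7]1[SiH3:6]>>F[C@:8]1([SiH3:6])[CH:9]=[CH:3][CH:2]=[CH:7]1`

`Fc1ccc([C:8]2=[CH:9][CH:3]=[CH:2][C@@H:7]2[SiH3:6])cc1>>Fc1ccc([C@@:8]2([SiH3:6])[CH:9]=[CH:3][CH:2]=[CH:7]2)cc1`

Each of the two reactions drawn here, read from left to right, is a [1,5]-sigmatropic shift of a silyl group around a cyclopentadiene ring.

The single change between the two structures is the group on C8: a fluorine atom in the fluoro member, and in the 4-fluorophenyl member a benzene ring joined to C8 through one ring carbon, with its fluorine on the ring position opposite. Each reactant is a cyclopentadiene, a ring of five carbons with two carbon-carbon double bonds and one saturated carbon. In both members that saturated carbon is C7, which carries one hydrogen and the silyl group, whose silicon is Si6. The ring double bonds are C8-C9 and C3-C2, and C7 and C8 are neighbours in the ring. Si6-C8 forms and Si6-C7 breaks. Around the ring, C8-C9 drops to a single bond, C3-C2 drops to a single bond, C7-C2 rises to a double bond and C9-C3 rises to a double bond. The changed group stands on the atom that gains the bond to silicon, next to the atom that loses it. Each product is again a cyclopentadiene, now with C8 as its saturated carbon, bearing the silyl group and the fluorine atom or the 4-fluorophenyl group.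

For either member a barrier is the height above the reactant at its lowest located minimum; both levels use one set of geometries, optimised at B3LYP-D3(BJ)/def2-SVP; at 1.0 kcal/mol or less a gap counts as too close to call; the kind of energy and the medium stay the same throughout: electronic energy, in the gas phase.

At B3LYP-D3(BJ)/def2-SVP the calculation gives 19.8 kcal/mol for the fluoro member and 17.1 kcal/mol for the 4-fluorophenyl member; the 4-fluorophenyl member's is the lower by 2.7 kcal/mol.

The fluoro member comes to a barrier of 18.2 kcal/mol at ωB97M-V/def2-TZVP, the 4-fluorophenyl member to one of 14.5 kcal/mol, a gap of 3.7 kcal/mol with the 4-fluorophenyl member as the lower.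

The barriers move by -1.6 kcal/mol for the fluoro member and by -2.6 kcal/mol for the 4-fluorophenyl member between B3LYP-D3(BJ)/def2-SVP and ωB97M-V/def2-TZVP; the 4-fluorophenyl member's barrier less the fluoro member's makes a gap of -2.7 kcal/mol before the change and of -3.7 kcal/mol after, a move of 1.0 kcal/mol.

Across 132 counted pairs of 107 reactions in this class, a single barrier moves by a median of 1.8 kcal/mol, the gap of a pair by a median of 0.6 kcal/mol, signs left aside; eight of ten gaps stay within 1.0 kcal/mol; among the 98 pairs with a called gap at B3LYP-D3(BJ)/def2-SVP the order is the same at ωB97M-V/def2-TZVP for 96, the other way round for none and too close to call for 2; this pair is among those counted.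

When a further pair of the class is taken up, the gap at ωB97M-V/def2-TZVP is usually found within 1.0 kcal/mol of the gap at B3LYP-D3(BJ)/def2-SVP; against a gap's 0.6 kcal/mol, a barrier's own median move is 1.8 kcal/mol: twice as much or more; how true either level is lies outside these numbers.

This pair's own move of the gap, 1.0 kcal/mol, lies within the 1.0 kcal/mol that covers eight cases of ten; the 4-fluorophenyl member has the lower barrier at B3LYP-D3(BJ)/def2-SVP and at ωB97M-V/def2-TZVP alike: the order holds.

How often such an estimate holds was counted on some computed cases of the class; for further cases it may hold less often.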